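The question: what happens in the step `CCC/[C:3]([N:6]=[N+:9]=[N-:8])=[N:4]\C>>CCC[c:3]1[n:6][n:9][n:8][n:4]1C`, and how high is its barrier?

As drawn, C3 carries a propyl group, the azide group through N6, and a double bond to N4, and N4 carries a methyl group. Across that carbon-nitrogen double bond the methyl group stands cis to the propyl group, which places the azide group trans to the methyl group and on the same side as the lone pair of N4. The azide group is a chain of three nitrogens, running N6, N9, N8 outward from C3, with a formal positive charge on N9 and a formal negative charge on N8. Counted along the backbone, N4, C3, N6, N9 and N8 make an open chain whose two ends are the imine nitrogen and the azide terminus. Both ends belong to one molecule, so no second partner has to arrive. The product `CCC[c:3]1[n:6][n:9][n:8][n:4]1C` is a tetrazole, a ring of five atoms: one carbon and four nitrogens. It bears no formal charges. The propyl group stays on C3 and the methyl group on N4, and these two atoms are neighbours in the ring. Reactant and product are isomers. One new bond is needed, N4-N8, and none has to break; the rest is a redistribution of bond orders along the chain.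

Energies are electronic, at B3LYP-D3(BJ)/def2-SVP; the barrier is counted from the minimum at the reactant end of the path; each number in a solvent rests on single points at the gas-phase geometries and is set against the gas phase; 0.5 kcal/mol or less counts as about the same. For this ring closure the calculation gives a barrier of 13.5 kcal/mol in the gas phase. Acetonitrile lowers the barrier by 1.0 kcal/mol in the conductor-like model and lowers it by 1.6 kcal/mol in SMD. Toluene lowers the barrier by 0.5 kcal/mol in the conductor-like model and lowers it by 1.0 kcal/mol in SMD: the first counts as about the same as in the gas phase. Between the two solvents in the conductor-like model the barrier differs by 0.5 kcal/mol, which counts as about the same. Charges are IAO charges. The labelled atoms are C3, the carbon bearing the propyl group, N4, the imine nitrogen bearing the methyl group, and N6, N9 and N8, the three azide nitrogens; at them the new bond N4-N8 forms, C3-N6 gains double-bond character, N4-C3 and N6-N9 drop to single bonds, and N9-N8 passes from the azide chain into the ring. Signs aside, the labelled atoms bear 0.24 e less charge at the transition state than at the reactant end of the path. Take 100 steps computed alike whose labelled atoms bear over 0.10 e less charge, signs aside, at the transition state: acetonitrile in the conductor-like model lowers the barrier in 31 of them, leaves it about the same in 36 and raises it in 33; this step is among the 31 with the lower barrier; in SMD acetonitrile lowers this step's barrier.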